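We put the step on the board: `[c:4]1c(ccc2[C@]3(C(N(c21)C[CH:8]=[CH2:6])=O)[C@@H](C(=NO3)c1ccccc1)c1ccccc1)Br>>c1(ccc2[C@@]3([C@H](c4ccccc4)C(c4ccccc4)=NO3)C(=O)N3c2[c:4]1[CH2:6][CH:8]C3)Br`. One bond has to form, C6-C4, and no drawn bond breaks. C6-C8 becomes a single bond.

Now we read the neighbourhood of these atoms. C4 is a carbon of the benzene ring with an open valence, and it bears neither hydrogen nor any other group. On one side of it stands the carbon that carries the bromine, and on the other the carbon that carries the ring nitrogen. That nitrogen bears the allyl group: a methylene, then C8, then the terminal C6. In the drawn product, C8 is the carbon with the open valence, and C6 sits between C8 and the benzene ring.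

As drawn, the step is a six-membered ring closure by an aryl radical onto an allyl group.

We begin the geometry with the bond that changes its order. In the reactant, C6 and C8 are joined by a double bond, with C6-C8 of length 1.32 Å in the path's first minimum. What do the two distances look like at the saddle point? How close are C6 and C4 there, and how much has C6-C8 stretched? We find C6-C4 measuring 2.37 Å in the transition structure and a C6-C8 distance of 1.34 Å at the saddle point. On the product side, the computation returns C6-C4 measuring 1.51 Å in the path's last minimum and a C6-C8 distance of 1.49 Å at the product end.

How high is the saddle point? The source of coordinates and energies is a neural network potential, OrbMol v2. For all energies here, the zero is the minimum at the start of the path, in gas-phase free energy (1 atm, 298 K, low modes after Grimme). For this step we get a barrier of 4.4 kcal/mol. One starting conformer lies behind the barrier.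

And where does the step finish? We arrive at a reaction energy of -38.7 kcal/mol from start to end of the path. The potential imitates ωB97M-V/def2-TZVPD.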